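`C/N=[C:4](/N)[C:3](=[O:9])[CH:1](C)C`

Let me read the drawing. C3 is a carbonyl carbon, double-bonded to O9. On one side of it sits C1, which carries a hydrogen and two methyl groups. On the other side sits C4, which carries an amino group and a double bond to a nitrogen with a methyl group on it. So C3 has two carbon neighbours and O9. Here is the reaction as drawn: `C/N=[C:4](/N)[C:3](=[O:9])[CH:1](C)C>>[O+:9]#[C-:3].C/N=[C:4](/N)[CH:1](C)C`. On the right, C3 and O9 stand alone as carbon monoxide. C1 now sits on C4. I list the changes. C1-C4 forms. C1-C3 breaks. C3-C4 breaks. One bond forms and two break. The amino group and the two methyl groups on C1 stay where they are.

What should this cost? The forecaster reasoned that losing carbon monoxide from a ketone in one go would demand a great deal of energy. The forecaster judged C4 poorly disposed to accept a migrating carbon. It expected the nitrogens on C4 to lower the cost only modestly. What about the sequence? The forecaster expected C1-C3 to lengthen before C1 had built much bonding to C4. C1-C3 should change earlier than C1-C4. The forecaster reasoned that C3-C4 would stay largely intact through the transition state. That transition state should sit late, with C1 bridging. The forecaster pictured a carbene-like fragment on C4 beyond that point. That fragment should shed carbon monoxide with no further barrier. It expected a migration stage and then an extrusion stage.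

I turn to the calculation now. The level is B3LYP-D3(BJ)/def2-SVP in the gas phase and the energies are given in electronic energy, unless something else is named; a barrier is counted from the minimum at the reactant end of the path. The bond orders are of Wiberg's kind, in the IAO basis and the charges are IAO charges. I watch C1-C3 and C1-C4 here. At 26% of the stretch of the path in which the bonds change the electronic energy at B3LYP-D3(BJ)/def2-SVP in the gas phase is 72.6 kcal/mol above the minimum at the reactant end of the path, with C1-C4 at 2.25 Å (bond order 0.15), C1-C3 at 2.15 Å (0.46), C3-C4 at 1.43 Å (1.07). Where does the transition state lie? The transition state comes at 37% of the stretch of the path in which the bonds change. The blind forecast that the transition state would be late does not hold: judged by how far the bond changes have come, the transition state is early. How high is it? The calculation gives a 78.4 kcal/mol barrier in electronic energy above the minimum at the reactant end of the path at B3LYP-D3(BJ)/def2-SVP in the gas phase. Beside it stands an 86.7 kcal/mol barrier in electronic energy above the minimum at the reactant end of the path at ωB97M-V/def2-TZVP//B3LYP-D3(BJ)/def2-SVP in the gas phase. On the height, the blind forecast of 62.0 kcal/mol for the barrier in electronic energy above the minimum at the reactant end of the path at B3LYP-D3(BJ)/def2-SVP in the gas phase lies 16.4 kcal/mol under the calculated value.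

Do the bonds change together or one after the other? Along the path C3-C4 lags behind C1-C3. As for C1-C3 and C1-C4, the blind forecast that C1-C3 would change before C1-C4 along the path has the numbers leaning its way: they put C1-C3 ahead, though not by enough on every measure for a firm call. And the shape of the path: the forecast that the path would run in two stages does not hold: along the path the bonds change in one stage.

Now I go to C3-C4 and C1-C4 once more. At 75% of the stretch of the path in which the bonds change the electronic energy at B3LYP-D3(BJ)/def2-SVP in the gas phase is 52.8 kcal/mol above the minimum at the reactant end of the path, with C1-C4 at 1.73 Å (bond order 0.82), C1-C3 at 2.50 Å (0.06), C3-C4 at 1.88 Å (0.37). The point at 75% of that stretch is not the path's end: its energy stands 46.4 kcal/mol above the minimum at the product end of the path. The step carries a reaction energy of 6.4 kcal/mol in electronic energy between the minima at the two ends of the path at B3LYP-D3(BJ)/def2-SVP in the gas phase.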